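Let us begin with what our forecaster could see and what it could not. It had the two structures, the bonds that change, the level, the medium and the question; it had no number from the calculation. We draw what it had on the board: `[CH:7]#[N+:2][CH2-:4].FC(F)(F)c1cccc(C[C:6]#[CH:3])c1>>FC(F)(F)c1cccc(C[C:6]2=[CH:3][CH2:4][N:2]=[CH:7]2)c1`. The step drawn here, read from left to right, is a 1,3-dipolar cycloaddition of a nitrile ylide to an alkyne. Partner A is `[CH:7]#[N+:2][CH2-:4]`, which bears N2, C4 and C7, and partner B is `[CH:3]#[C:6]Cc1cccc(C(F)(F)F)c1`, which bears C3 and C6.

Let us read the drawing slowly. In partner A, C7 is a terminal carbon with one hydrogen, joined to N2 by a triple bond. N2 carries the formal positive charge. C4 is a methylene end with the formal negative charge. In partner B, C3 is the terminal alkyne carbon, and C6 is the internal one. C6 carries a methylene that links it to a benzene ring bearing the trifluoromethyl group. Two bonds form, C7-C6 and C4-C3. Counting around the product, we find a five-membered ring that holds one carbon-carbon double bond and one carbon-nitrogen double bond.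

Now the forecaster's line of thought. The forecaster reasoned that a nitrile ylide would have a small gap between its frontier orbitals, so the barrier above the complex of the two partners should be low. It reasoned that the filled orbital of the dipole would be concentrated on C4 (probably a mistake, as in this nitrile ylide that orbital is usually held to be largest on the nitrile carbon, C7) and would attack C3, the open terminal carbon. That picture should leave C4-C3 short at the transition state. The forecaster expected C7-C6 to stay long there, since it judged C7, on that same premise, the less reactive end and C6 the more substituted carbon. The forecaster thought that so reactive a dipole and so strongly exothermic a step should give long forming bonds and a geometry close to the encounter complex. It concluded that the transition state would be early.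

We turn to the calculation now, and we take the height of the climb to begin with. One convention goes on the board for that: unless something else is named, barriers are counted from the complex of the two partners and given in free energy (low modes after Grimme, 1 M), in the gas phase, at ωB97M-V/def2-TZVP//B3LYP-D3(BJ)/def2-SVP. Writing the climb down level by level, we have this: the barrier in free energy (low modes after Grimme, 1 M) above the complex of the two partners in the gas phase, always with the saddle point and the minima on both sides as optimised at B3LYP-D3(BJ)/def2-SVP, comes to 14.8 kcal/mol at B3LYP-D3(BJ)/def2-SVP, 14.6 kcal/mol at B3LYP-D3(BJ)/def2-TZVP, 13.0 kcal/mol at PBE0-D3(BJ)/def2-TZVP, 16.4 kcal/mol at ωB97X-D/6-311+G(d,p) and 15.4 kcal/mol at ωB97M-V/def2-TZVP. The blind forecast of 11.0 kcal/mol for the barrier in free energy (low modes after Grimme, 1 M) above the complex of the two partners at ωB97M-V/def2-TZVP//B3LYP-D3(BJ)/def2-SVP in the gas phase came out 4.4 kcal/mol too low. The product end of the path comes next, with a reaction energy that comes to -82.8 kcal/mol in free energy (low modes after Grimme, 1 M) between the minima at the two ends of the path at ωB97M-V/def2-TZVP//B3LYP-D3(BJ)/def2-SVP in the gas phase.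

Which pair of frontier orbitals stands closer? The gap from the HOMO of partner B to the LUMO of partner A at B3LYP-D3(BJ)/def2-SVP, 6.8 eV, is larger than the gap from the HOMO of partner A to the LUMO of partner B at B3LYP-D3(BJ)/def2-SVP, 4.8 eV.

The saddle point itself is our next stop. Take C7-C6, the bond from the nitrile carbon to the internal alkyne carbon: the optimised structure has C7-C6 measuring 2.47 Å at the transition state. The forecast of 2.70 Å for C7-C6 came out 0.23 Å too long. Now C4-C3, the bond from the methylene end of partner A to the terminal alkyne carbon: here the optimised structure has C4-C3 measuring 2.42 Å. The forecast of 2.25 Å for C4-C3 came out 0.17 Å too short. For scale, we note C7-C6 measuring 1.48 Å at the product end of the path and C4-C3 measuring 1.50 Å.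

To talk about electrons and bond orders, we fix one more convention: charges are IAO charges and bond orders are Wiberg bond orders in the IAO basis, at B3LYP-D3(BJ)/def2-SVP. On the movement of charge, partner A has given up 0.09 e of charge at the transition state, and partner B has taken up 0.09 e of charge at the transition state. The two forming bonds show a bond order of 0.21 for C7-C6 at the transition state and a bond order of 0.23 for C4-C3. The bonds already present in the partners show a bond order of 2.64 for C6-C3 and a bond order of 1.48 for N2-C4. As for the shape of the path, along the path the bonds change in one stage. How far have the forming bonds come? C7-C6 has made 19% of its change in bond order at the transition state, and C4-C3 has made 22% of its change in bond order. On average the two forming bonds stand at 21% of their change in bond order. The blind forecast that the transition state would be early holds: this is an early transition state.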